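Student: In what way does this ketone come apart into an allene and an aldehyde, and how high is the climb?

Tutor: Let us begin with what the drawing shows. The reactant is `C=CC(C)C(C)=O`, and with labels on the reacting atoms it reads `C=[CH:4][CH:6](C)[C:7](C)=O`. C4 is the inner carbon of a vinyl group and carries H4. Next to it stands C6, which bears a methyl group and is also joined to C7. C7 is the carbonyl carbon, with its oxygen and a methyl group of its own. The products are `C=[C:4]=[CH:6]C` and `C[CH:7]=O`. To get there, C7-H4 forms, C4-H4 breaks and C6-C7 breaks, while C6-C4 rises to a double bond. The reacting atoms C4, H4, C7 and C6 form a ring of four atoms at the transition state.

What would one expect from the structures alone? A forecaster who saw no number reasoned that a hydrogen bridging two carbons in so tight a ring, while a single bond is taken apart, should be electronically unfavourable. It reasoned that the alkene's pi system could help only once the carbon-carbon single bond had largely gone. The forecaster judged the product side to be costly as well, so the climb was expected to be very large. On the sequence, the forecaster thought the bond between C6 and C7 the weakest link, and it reasoned that stretching this bond would make C7 receptive to the hydrogen. The cleavage was therefore expected to come clearly before the hydrogen arrives at C7. The forecaster concluded that the saddle point should lie late, since the hydrogen motion would be the thing completed at the end. It pictured a path that would run through its single saddle in two stages, cleavage and then the hydrogen hop.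

Now we walk the path itself. Two conventions come beforehand. For the energies, the level is B3LYP-D3(BJ)/def2-SVP in the gas phase and the energies are given in electronic energy, unless something else is named; a barrier is counted from the minimum at the reactant end of the path. For the bonding, the charges are IAO charges and the bond orders are of Wiberg's kind, in the IAO basis.

Look at where H4 stands between its two carbons at the start of the stretch: at 1% of the stretch of the path in which the bonds change the electronic energy at B3LYP-D3(BJ)/def2-SVP in the gas phase is 32.1 kcal/mol above the minimum at the reactant end of the path, with C7-H4 at 1.86 Å (bond order 0.04), C4-H4 at 1.10 Å (0.89), C6-C7 at 1.63 Å (0.89).

The next thing to ask is where the top of the path lies. In the calculation, the transition state comes at 54% of the stretch of the path in which the bonds change. The top itself is a barrier in electronic energy above the minimum at the reactant end of the path at B3LYP-D3(BJ)/def2-SVP in the gas phase that comes to 90.8 kcal/mol. Energies recomputed on the same geometries yield a barrier in electronic energy above the minimum at the reactant end of the path at ωB97M-V/def2-TZVP//B3LYP-D3(BJ)/def2-SVP in the gas phase that comes to 93.9 kcal/mol. On the height, then: the blind forecast of 72.0 kcal/mol for the barrier in electronic energy above the minimum at the reactant end of the path at B3LYP-D3(BJ)/def2-SVP in the gas phase lies 18.8 kcal/mol under the calculated value.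

What do the bonds look like at the saddle point? The computed bond orders say that C4-H4 is further along than C6-C7 at the transition state. The blind forecast that the transition state would be late holds: judged by how far the bond changes have come, the transition state is late.

Beyond the top, keep your eye on the same three bonds, and above all on the distance between the two fragments: at 76% of the stretch of the path in which the bonds change the electronic energy at B3LYP-D3(BJ)/def2-SVP in the gas phase is 75.6 kcal/mol above the minimum at the reactant end of the path, with C7-H4 at 1.14 Å (bond order 0.82), C4-H4 at 1.88 Å (0.03), C6-C7 at 2.09 Å (0.23).

That leaves two questions about the course of the path. As to which of the two bonds at C7 changes before the other, the blind forecast that C6-C7 would change before C7-H4 along the path has the numbers leaning against it: the bond orders beyond the top put C7-H4 ahead, though it does not lead by enough on every measure for a firm call. Concerning the number of stages, the forecast that the path would run in two stages does not hold: the path has a single stage.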